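`FC(F)[C:3]#[N+:6][CH2-:7].CCC[C:1]#[N:9]`

Student: What changes in this ring closure when the propyl group on C1 is swapped for a trifluoromethyl group?

Tutor: Start with what stays the same. Both reactions use the partner `[CH2-:7][N+:6]#[C:3]C(F)F`, which carries a difluoromethyl group on C3, then N6, then the methylene end C7. Both bring this partner to a cyano group, with C1 triple-bonded to N9. Here is the reaction as drawn for the propyl member: `FC(F)[C:3]#[N+:6][CH2-:7].CCC[C:1]#[N:9]>>CCC[C:1]1=[N:9][CH2:7][N:6]=[C:3]1C(F)F`. Two bonds form, C3-C1 and C7-N9, in both reactions. The product ring holds five atoms: C1, N9, C7, N6 and C3.

Now the one difference. In the propyl member, C1 carries a propyl chain. In the other member the cyano partner is `[N:9]#[C:1]C(F)(F)F`, and C1 carries a trifluoromethyl group. The change sits directly on an atom that gains a bond, and N9, the other reacting atom of that molecule, is its neighbour. Two questions are open. How high is the barrier in each member? And what differs at each transition state?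

For the energies, here the level is ωB97M-V/def2-TZVP//B3LYP-D3(BJ)/def2-SVP in the gas phase, energies are told in electronic energy and a barrier is measured from the complex of the two partners, save where something else is named. The calculation finds that from the trifluoromethyl member to the propyl member the barrier in electronic energy above the complex of the two partners at ωB97M-V/def2-TZVP//B3LYP-D3(BJ)/def2-SVP in the gas phase goes up by 10.0 kcal/mol, from 5.8 kcal/mol to 15.8 kcal/mol.

Let us go through the transition states bond by bond, and a word on the measures comes in here: the bond orders are of Wiberg's kind, in the IAO basis and the charges are IAO charges, at B3LYP-D3(BJ)/def2-SVP. The group stands on C1. The bond to ask about now is C3-C1, the new bond at that atom. How far has it come in each member? In the calculation, the two members are about the same in the share of its change in bond order that C3-C1 has made and the charge on C7, all at the transition state.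

Then the other new bond, C7-N9, which ends on the neighbour of C1. How far has it come? The share of its change in bond order that C7-N9 has made at the transition state of the trifluoromethyl member, 15%, is smaller than that at the transition state of the propyl member, 22%. Now compare the two bonds within the propyl member: C3-C1 and C7-N9 are about equally far along at the transition state of the propyl member. As for the place on the path, the transition state is early in both members. And where does each reaction end? Here, the reaction energy in electronic energy between the minima at the two ends of the path at ωB97M-V/def2-TZVP//B3LYP-D3(BJ)/def2-SVP in the gas phase for the propyl member, -57.5 kcal/mol, is higher than that for the trifluoromethyl member, -66.6 kcal/mol.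

Now the charges on the reacting atoms, taking C1 again as the place to begin, where the group is attached. The charge on C1 at the transition state of the propyl member, 0.11 e, is more positive than that at the transition state of the trifluoromethyl member, 0.04 e. At C3, the other end of that new bond, the charge on C3 at the transition state of the propyl member, -0.04 e, is more negative than that at the transition state of the trifluoromethyl member, -0.01 e. Then comes N9, the nitrogen that receives C7. The charge on N9 at the transition state of the trifluoromethyl member, -0.26 e, is more positive than that at the transition state of the propyl member, -0.32 e.

Does the charge on N9 go along with the barrier in this pair?

In this pair the lower barrier in electronic energy above the complex of the two partners at ωB97M-V/def2-TZVP//B3LYP-D3(BJ)/def2-SVP in the gas phase goes with the less negative charge on N9 at the transition state.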